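`CCC[C:7]#[N+:9][S-:8].C/[CH:1]=[CH:6]\C=O`

Two new bonds are to be made here, C7-C1 and S8-C6, and the reaction that asks for them is `CCC[C:7]#[N+:9][S-:8].C/[CH:1]=[CH:6]\C=O>>CCC[C:7]1=[N:9][S:8][C@@H:6](C=O)[C@H:1]1C`. The step drawn here, read from left to right, is a 1,3-dipolar cycloaddition of a nitrile sulfide to an alkene.

What does the nitrile sulfide bring to the step? Its reacting atoms form the chain C7, N9, S8. C7 is joined to N9 by a triple bond as drawn. N9 bears a formal positive charge, and S8, at the end of the chain, bears a formal negative charge. S8 carries no other group. C7 carries a propyl chain, the only substituent on this molecule.

What does the alkene bring? It is an aldehyde with a carbon-carbon double bond, and that double bond joins C1 and C6. C1 bears a methyl group and one hydrogen. C6 bears the aldehyde group and one hydrogen, so the carbonyl carbon is bonded directly to C6. As drawn, the methyl and aldehyde groups stand on the same side of the double bond.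

Which end of one molecule meets which end of the other? C7, the carbon end of the chain, is joined to C1, the carbon with the methyl group. S8, the sulfur end, is joined to C6, the carbon with the aldehyde group. The aldehyde group therefore ends up on a carbon bonded to sulfur.

What becomes of the bonds already present? C1-C6 drops to a single bond. C7-N9, drawn triple in the reactant, is drawn double in the product. No bond is marked as lost outright. The formal charges on N9 and S8 are gone, and the product is drawn neutral at every atom. The propyl chain and the carbon-oxygen double bond of the aldehyde group are drawn unchanged.

What does the product look like? It holds a five-membered ring. Going round it, one meets C7, N9, S8, C6 and C1. C7 keeps its propyl chain, C1 its methyl group and C6 its aldehyde group. C1 and C6 each keep one hydrogen, and both are drawn as stereocentres with a defined configuration.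

Energies are electronic, at B3LYP-D3(BJ)/def2-SVP in the gas phase, counted from the complex of the two partners; how far a bond has come means the share made of its change in Wiberg bond order between the path's two ends. This step's barrier is 11.8 kcal/mol and its reaction energy -29.7 kcal/mol. At the saddle point C7-C1 measures 2.18 Å (bond order 0.32) and S8-C6 measures 2.79 Å (bond order 0.20). The 410 steps of its class, computed alike, have a median of 27% for how far the two forming bonds have come at the saddle point, and eight of ten lie between 22% and 32%; here it is 27% on the mean: this step lies inside that span. Of these steps the half with a reaction energy of -33.6 kcal/mol or under has its saddle points at a median of 26%, the other half at 29%: in this class the bonds have come less far at the saddle points of the more downhill steps; this step is of the less downhill half. Its class beside two others computed alike, in the order of their median reaction energies; each gives that median and the median of how far the bonds have come at the saddle points: this step's own class, 410 steps: -33.6 kcal/mol, 27%; 94 steps of the kind a six-electron ring closure of a dienylketene to a cyclohexa-2,4-dienone: -28.2 kcal/mol, 28%; 632 steps of the kind an electrocyclic ring opening of a cyclobutenone to a vinylketene: -1.5 kcal/mol, 59%. Within 5 points of the median of this step's class: there lie eight of ten or more of its steps, and so much a next step of the class has to allow for; less far the more downhill that next step is. B3LYP-D3(BJ)/def2-SVP puts this step's reaction energy too high: on the same geometries ωB97M-V/def2-TZVP gives -39.6 kcal/mol. At ωB97M-V/def2-TZVP the median reaction energy for this step's class would be about -44 kcal/mol in place of -33.6 kcal/mol.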